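On the alkene `CC(C)C[CH:5]=[C:3](C)C`, C3 carries two methyl groups, and C5 carries one hydrogen and an isobutyl group, whose methylene end is joined directly to C5. Its partner `[N-:2]=[N+:1]=[O:6]` is a chain of three atoms: N1 stands in the middle with a formal positive charge, N2 at one end with a formal negative charge, and O6 at the other end with no formal charge. The step as drawn is `[N-:2]=[N+:1]=[O:6].CC(C)C[CH:5]=[C:3](C)C>>CC(C)C[C@@H:5]1[O:6][N:1]=[N:2][C:3]1(C)C`. The step drawn here, read from left to right, is a 1,3-dipolar cycloaddition of nitrous oxide to an alkene. The two ends of the chain add across the carbon-carbon double bond: the new bond O6-C5 forms at the carbon with the hydrogen, and the new bond N2-C3 forms at the carbon with the two methyl groups. C5-C3 drops to a single bond, and O6-N1 drops to a single bond. The product `CC(C)C[C@@H:5]1[O:6][N:1]=[N:2][C:3]1(C)C` contains a new five-membered ring of O6, N1, N2, C3 and C5, with no formal charge on either nitrogen. In it C5 bears oxygen, hydrogen and the isobutyl group and is a stereocentre as drawn, and C3 bears nitrogen and both methyl groups. Geometries from B3LYP-D3(BJ)/def2-SVP; on them electronic energies in the gas phase, barriers from the separated molecules. This step's barrier reads 29.8 kcal/mol at B3LYP/def2-SVP and 23.6 kcal/mol at B3LYP-D3(BJ)/def2-SVP, a move by -6.2 kcal/mol. The moves of 284 steps computed alike in its class have the median -5.6 kcal/mol; between -6.5 kcal/mol and -4.7 kcal/mol fall eight of ten moves: this step lies inside that span. The B3LYP-D3(BJ)/def2-SVP barrier of a next step computed alike is estimated from its B3LYP/def2-SVP barrier by adding the class's median, and 0.9 kcal/mol is the allowance: no fewer than eight of ten counted steps lay within the allowance. If nothing is added, this step's barrier at B3LYP/def2-SVP is 6.2 kcal/mol off the one at B3LYP-D3(BJ)/def2-SVP; the median puts the sum at 24.2 kcal/mol, a distance of 0.6 kcal/mol: within the allowance. This step is one of the 284 steps counted.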